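`NC(=O)[c:10]1[cH:7][cH:3][cH:8][c:6]([O:13][CH2:12][CH:1]=[CH2:4])[cH:5]1`

Two bonds define this step: C8-C4 forms and O13-C12 breaks. In `NC(=O)[c:10]1[cH:7][cH:3][cH:8][c:6]([O:13][CH2:12][CH:1]=[CH2:4])[cH:5]1` the allyl group hangs from O13 through C12, and its terminal carbon C4 has to reach C8, the ring carbon next to C6. The drawn structures show what goes with this exchange. C6-O13 rises to a double bond and C12-C1 rises to a double bond, while C1-C4 drops to a single bond. The product `NC(=O)[C:10]1=[CH:5][C:6](=[O:13])[C@H:8]([CH2:4][CH:1]=[CH2:12])[CH:3]=[CH:7]1` is a cyclohexadienone that carries the allyl group and a hydrogen on C8, and the benzene ring of the starting ether is gone. At the saddle point, six of the labelled atoms, C8, C6, O13, C12, C1 and C4, form a ring with a chair shape; further changing bonds, such as C3-C7 and C10-C5, lie outside that ring. The amide group on C10 takes no part in the bond exchange as drawn.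

How high is the barrier for giving up the benzene ring in this way, and how does the number depend on the level at which it is evaluated? All structures, the saddle point and the minima on both sides, were optimised once, and the other levels are single points on those structures. As a convention for what comes next, the level is B3LYP-D3(BJ)/def2-SVP in the gas phase and the energies are given in electronic energy, unless something else is named; a barrier is counted from the reactant at its lowest located minimum. At the geometry's own level the calculation finds a barrier of 34.7 kcal/mol in electronic energy above the reactant at its lowest located minimum at B3LYP-D3(BJ)/def2-SVP in the gas phase. The accompanying energy change of the step is a reaction energy of 11.8 kcal/mol in electronic energy between the separate, relaxed molecules of the two sides at B3LYP-D3(BJ)/def2-SVP in the gas phase. What part does the dispersion term play in this barrier? Here at B3LYP-D3(BJ)/def2-SVP, in electronic energy, the D3(BJ) dispersion term lowers the barrier, counted from the reactant at its lowest located minimum, by 3.4 kcal/mol. With that term left out and the basis set kept, the result is a barrier of 38.2 kcal/mol in electronic energy above the reactant at its lowest located minimum at B3LYP/def2-SVP//B3LYP-D3(BJ)/def2-SVP in the gas phase, beside a reaction energy of 13.2 kcal/mol in electronic energy between the separate, relaxed molecules of the two sides at B3LYP/def2-SVP//B3LYP-D3(BJ)/def2-SVP in the gas phase. Changing the basis set in turn yields a barrier of 36.3 kcal/mol in electronic energy above the reactant at its lowest located minimum at B3LYP/6-31G(d)//B3LYP-D3(BJ)/def2-SVP in the gas phase, and the two sides are separated by a reaction energy of 12.7 kcal/mol in electronic energy between the separate, relaxed molecules of the two sides at B3LYP/6-31G(d)//B3LYP-D3(BJ)/def2-SVP in the gas phase. Referred to the geometry's own level, set against B3LYP-D3(BJ)/def2-SVP, B3LYP/6-31G(d)//B3LYP-D3(BJ)/def2-SVP raises the barrier, counted from the reactant at its lowest located minimum, by 1.6 kcal/mol, both in electronic energy in the gas phase.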